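Start with what the drawing shows: `[N-:5]=[N+:4]=[O:2].C[C:1]#[C:9]c1cc(F)cc(F)c1>>C[c:1]1[n:5][n:4][o:2][c:9]1-c1cc(F)cc(F)c1`. C1 carries a methyl group and C9 carries a difluorophenyl ring. The other partner is a chain of three atoms, N5, N4 and O2, with no group on either end. As drawn, from left to right, this step is a 1,3-dipolar cycloaddition of nitrous oxide to an alkyne. Two bonds form, O2-C9 and N5-C1, and a ring of five atoms closes in the product.

What could be expected before any number is known? The forecaster reasoned that nitrous oxide is a reluctant dipole. The forecaster reasoned that its frontier orbitals lie apart from those of an alkyne. The forecaster thought that bending its linear framework into the ring would give up stabilization. The forecaster judged the alkyne unactivated, and it expected only a small build-up of charge. The forecaster concluded that these costs would set the barrier. For the overall energy, the forecaster reasoned that two new sigma bonds replace two pi bonds. It thought that the weak oxygen-nitrogen bond kept in the ring would count against that gain. The forecaster expected a downhill step with a moderately stabilized ring.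

The first thing to establish is the height of the saddle point, and that requires a stated convention. The setting, unless another is named: electronic energy, ωB97M-V/def2-TZVP//B3LYP-D3(BJ)/def2-SVP, the gas phase, with a barrier measured from the complex of the two partners. On that footing, the calculation finds a 33.1 kcal/mol barrier above the complex of the two partners, in electronic energy at ωB97M-V/def2-TZVP//B3LYP-D3(BJ)/def2-SVP in the gas phase. As to that height, the blind forecast of 29.0 kcal/mol for the barrier in electronic energy above the complex of the two partners at ωB97M-V/def2-TZVP//B3LYP-D3(BJ)/def2-SVP in the gas phase came out 4.1 kcal/mol too low.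

Is one figure enough? The zero-point energy enters with a 33.2 kcal/mol barrier above the complex of the two partners, in electronic energy with zero-point energy at ωB97M-V/def2-TZVP//B3LYP-D3(BJ)/def2-SVP in the gas phase. The enthalpy comes to a 32.1 kcal/mol barrier above the complex of the two partners, in enthalpy at ωB97M-V/def2-TZVP//B3LYP-D3(BJ)/def2-SVP in the gas phase. The free energy stands at a 36.8 kcal/mol barrier above the complex of the two partners, in free energy (harmonic, 1 atm) at ωB97M-V/def2-TZVP//B3LYP-D3(BJ)/def2-SVP in the gas phase. The standard state of a free energy for dissolved molecules is the agreed reference concentration at which each species is counted. On that reference, the value is a 36.8 kcal/mol barrier above the complex of the two partners, in free energy (harmonic, 1 M) at ωB97M-V/def2-TZVP//B3LYP-D3(BJ)/def2-SVP in the gas phase. With the low modes treated separately, the figure is a 35.1 kcal/mol barrier above the complex of the two partners, in free energy (low modes after Grimme, 1 atm) at ωB97M-V/def2-TZVP//B3LYP-D3(BJ)/def2-SVP in the gas phase. The same treatment on the concentration reference gives a 35.1 kcal/mol barrier above the complex of the two partners, in free energy (low modes after Grimme, 1 M) at ωB97M-V/def2-TZVP//B3LYP-D3(BJ)/def2-SVP in the gas phase.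

Does the answer depend on the method, with the geometries left untouched? With the saddle point and the minima on both sides kept as optimised at B3LYP-D3(BJ)/def2-SVP, the barrier in electronic energy above the complex of the two partners in the gas phase comes to 29.1 kcal/mol at B3LYP-D3(BJ)/def2-SVP, 27.1 kcal/mol at B3LYP-D3(BJ)/6-31G(d), 32.5 kcal/mol at M06-2X/6-31G(d), 36.2 kcal/mol at M06-2X/def2-TZVP and 33.1 kcal/mol at ωB97M-V/def2-TZVP. Each shift can be checked on its own. From B3LYP-D3(BJ)/def2-SVP to B3LYP-D3(BJ)/6-31G(d)//B3LYP-D3(BJ)/def2-SVP the barrier, counted from the complex of the two partners, falls by 2.0 kcal/mol; both barriers are in electronic energy in the gas phase. Next, from B3LYP-D3(BJ)/def2-SVP to M06-2X/6-31G(d)//B3LYP-D3(BJ)/def2-SVP the barrier, counted from the complex of the two partners, rises by 3.4 kcal/mol; both barriers are in electronic energy in the gas phase. Then, from B3LYP-D3(BJ)/def2-SVP to M06-2X/def2-TZVP//B3LYP-D3(BJ)/def2-SVP the barrier, counted from the complex of the two partners, rises by 7.1 kcal/mol; both barriers are in electronic energy in the gas phase.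

What remains is where the step leads. The step ends at a reaction energy of -41.3 kcal/mol between the minima at the two ends of the path, in electronic energy at ωB97M-V/def2-TZVP//B3LYP-D3(BJ)/def2-SVP in the gas phase. The blind forecast of -31.0 kcal/mol for the reaction energy in electronic energy between the minima at the two ends of the path at ωB97M-V/def2-TZVP//B3LYP-D3(BJ)/def2-SVP in the gas phase came out 10.3 kcal/mol too high. The calculation also holds a reaction energy of -39.1 kcal/mol between the minima at the two ends of the path, in electronic energy at B3LYP-D3(BJ)/def2-SVP in the gas phase.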